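At the reactant end of the path, before any bond has started to change, there is one molecule, `COc1ccccc1[C:5]1=[C:6](Cl)[CH2:2][C:7](=[O:1])[CH2:3]1`, and the whole step as drawn is `COc1ccccc1[C:5]1=[C:6](Cl)[CH2:2][C:7](=[O:1])[CH2:3]1>>COc1ccccc1[C:5]([C:6](Cl)=[CH2:2])=[CH2:3].[C-:7]#[O+:1]`. The step drawn here, read from left to right, is a cheletropic loss of carbon monoxide from a cyclic ketone to a diene.

The reactant is built on a five-membered carbon ring. Its ring atoms, taken in order, are C7, C2, C6, C5 and C3, and the ring closes through the bond from C3 back to C7. C7 is the carbonyl carbon: it carries O1 by a double bond and bears no hydrogen. Its two ring neighbours, C2 and C3, are methylene carbons, each with two hydrogens. Opposite C7 in the ring lies the double bond C6-C5, and neither of its carbons bears a hydrogen. C6 carries a chlorine atom. C5 carries an aryl group, a benzene ring with a methoxy group on the carbon ortho to the point of attachment. The two methylene carbons therefore differ as drawn: C2 is bonded to the chlorine-bearing C6, and C3 is bonded to the aryl-bearing C5.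

Two bonds break in this step, C2-C7 and C3-C7, and these are the two ring bonds at the carbonyl carbon. C7 and O1 leave as carbon monoxide, `[C-:7]#[O+:1]`, drawn with a formal negative charge on C7 and a formal positive charge on O1. C7-O1 is drawn as a double bond in the reactant and as a triple bond in the carbon monoxide. The other four ring carbons stay joined as one open chain, in the order C2, C6, C5, C3. Along that chain, C2-C6 rises to a double bond, C5-C3 rises to a double bond, and C6-C5 drops to a single bond. The result is the diene `[CH2:2]=[C:6](Cl)[C:5](=[CH2:3])c1ccccc1OC`. Its two methylene ends are C2 and C3, each still with its two hydrogens. Its inner carbons are C6, with the chlorine atom, and C5, with the aryl group. The carbon-chlorine bond, the benzene ring and the methoxy group stay intact throughout the step. One molecule thus becomes two, and the five-membered ring is gone from the products.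

Energies are electronic, at B3LYP-D3(BJ)/def2-SVP in the gas phase, counted from the minimum at the reactant end of the path; how far a bond has come means the share made of its change in Wiberg bond order between the path's two ends. 55.2 kcal/mol up to the saddle point, +28.7 kcal/mol from end to end of the path. The saddle point has C2-C7 at 2.14 Å (bond order 0.40) and C3-C7 at 2.08 Å (bond order 0.43). At the saddle point the two breaking bonds have come 57% of their way on the mean; its class, 333 steps computed alike, has a median of 58%, with eight of ten from 56% to 60%: this step lies at the lower edge of that span, within a point of its end. These steps split at their median reaction energy, +28.4 kcal/mol: the less uphill half has its saddle points at a median of 57%, the other half at 58%: within a point of each other: in this class the two halves do not part; this step is of the more uphill half. Three classes, computed alike and ordered by their median reaction energies, each with that median and, behind it, the median of how far the bonds have come at its saddle points: a 1,3-dipolar cycloaddition of a nitrile oxide to an alkene, 1,461 steps: -34.6 kcal/mol, 26%; a propargyl Claisen-type [3,3]-sigmatropic rearrangement to an allene, 120 steps: -24.9 kcal/mol, 38%; this step's class, 333 steps: +28.4 kcal/mol, 58%. On a next step of this step's class allow for 2 points to either side of the class's median: eight of ten or more of its steps lie within that. At the more reliable ωB97M-V/def2-TZVP the median reaction energy for the 1,3-dipolar cycloaddition of a nitrile oxide to an alkene would be about -45 kcal/mol in place of -34.6 kcal/mol.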